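At the reactant end of the path, with no bond yet changed, stand the two molecules on the left of this reaction: `[CH3:9][OH:1].C/[N:3]=[CH:2]/C1CC1>>[CH2:9]=[O:1].C[NH:3][CH2:2]C1CC1`. The step drawn here, read from left to right, is an uncatalysed transfer of two hydrogens from an alcohol to an imine. The alcohol is methanol. Its carbon, C9, carries three hydrogens, one of them named H9, and is bonded to the oxygen O1, which carries the hydroxyl hydrogen H1. Nothing but hydrogen sits on C9 beside O1: the alcohol carbon bears no carbon group. The imine has its double bond between C2 and N3. N3 bears a methyl group. C2 bears one hydrogen and a cyclopropyl group, joined through a ring carbon. That group is a ring of three carbons. Neither molecule carries a formal charge.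

Read from left to right, two hydrogens move from the alcohol to the imine. H9 passes from carbon to carbon: H9-C9 breaks and H9-C2 forms. H1 passes from oxygen to nitrogen: O1-H1 breaks and H1-N3 forms. So two bonds form and two break, each of them a bond to hydrogen. The two hydrogens come from neighbouring atoms of the alcohol, C9 and O1, and they arrive at the two ends of the imine double bond, C2 and N3. The heavy atoms stay bonded as they were, with a changed bond order: C9-O1 rises to a double bond, and C2-N3 drops to a single bond. The alcohol ends as formaldehyde, with two hydrogens remaining on C9 and none on O1. The imine ends as a secondary amine: N3 carries the methyl group, the former H1 and C2, and C2 is now a methylene carbon carrying the former H9, its original hydrogen and the cyclopropyl group. No carbon-carbon bond changes on either side, and the three-membered ring stands on the right as on the left. The right side, like the left, holds two neutral molecules.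

At B3LYP-D3(BJ)/def2-SVP in the gas phase: electronic energies, counted from the complex of the two partners; a bond's progress is the share made of its change in Wiberg bond order between the path's two ends. 35.2 kcal/mol up to the saddle point, +10.6 kcal/mol from end to end of the path. At the saddle point H9-C2 measures 1.52 Å (bond order 0.33), H1-N3 measures 1.11 Å (bond order 0.65), H9-C9 measures 1.28 Å (bond order 0.59) and O1-H1 measures 1.43 Å (bond order 0.24). 53%: so far, on the mean, the four forming and breaking bonds have come at the saddle point; over 76 steps of the class, computed alike, the median is 52%, and the middle eight tenths run from 49% to 56%: this step lies inside that span. Of these steps the half with a reaction energy of +3.8 kcal/mol or under has its saddle points at a median of 50%, the other half at 54%: in this class the bonds have come less far at the saddle points of the less uphill steps; this step is of the more uphill half. Three classes, computed alike and ordered by their median reaction energies, each with that median and, behind it, the median of how far the bonds have come at its saddle points: a 1,3-dipolar cycloaddition of a nitrile imine to an imine, 39 steps: -52.4 kcal/mol, 21%; a 1,3-dipolar cycloaddition of a nitrone to an alkene, 399 steps: -20.2 kcal/mol, 39%; this step's class, 76 steps: +3.8 kcal/mol, 52%. Within 4 points of the median of this step's class: there lie eight of ten or more of its steps, and so much a next step of the class has to allow for; less far the less uphill that next step is.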